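Student: How far along its path does the saddle point of this step lie, and where does that stand among steps of its class: `C[C:5]1=[C:9](c2cccc(Cl)c2)[C@H:8]2CC[C@@H:3]1[C:6]2=[O:1]>>C[C:5]1=[CH:3]CC[CH:8]=[C:9]1c1cccc(Cl)c1.[C-:6]#[O+:1]`?

Tutor: Start with the bonds. Two have to break, C8-C6 and C3-C6, and every other change takes place between atoms that are already joined to each other. As drawn, from left to right, this step is a cheletropic loss of carbon monoxide from a cyclic ketone to a diene.

Now let us read the structures slowly, atom by atom. The reactant is a bicyclic ketone, and its carbon skeleton holds a six-membered ring with one double bond. The carbonyl carbon C6 spans that ring as a one-atom bridge: it is bonded to C8 and to C3, and it carries O1. C8 and C3 each hold one hydrogen, and two methylene groups link them on one side of the ring. On the other side stand C9 and C5, joined by the drawn double bond.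

Next, the groups at the reacting atoms. C5 bears a methyl group and is bonded to C3. C9 bears a phenyl ring with a chlorine at its meta position and is bonded to C8. The two breaking bonds therefore stand in different surroundings as drawn: C8-C6 starts from a carbon next to the aryl-bearing C9, and C3-C6 starts from a carbon next to the methyl-bearing C5. C8 and C3 are also drawn as stereocentres in the ketone.

Now the other side of the arrow. C8-C9 rises to a double bond, C5-C3 rises to a double bond, and C9-C5 drops to a single bond. The six carbons of the ring stay in one ring, which now holds the two double bonds of the diene, linked through C9-C5. The methyl group stays on C5 and the aryl group stays on C9, while C3 and C8 become alkene carbons with one hydrogen each, and their stereocentres are gone. The two methylene groups stay as they were. C6 leaves with O1 as carbon monoxide: the link between these two atoms is drawn double in the ketone and triple in the small molecule, with a formal minus charge on C6 and a formal plus charge on O1.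

At B3LYP-D3(BJ)/def2-SVP in the gas phase: electronic energies, counted from the minimum at the reactant end of the path; a bond's progress is the share made of its change in Wiberg bond order between the path's two ends. The barrier comes to 36.0 kcal/mol, the reaction energy to +9.5 kcal/mol. The saddle point has C8-C6 at 2.04 Å (bond order 0.43) and C3-C6 at 2.16 Å (bond order 0.36). There the two breaking bonds have come 57% of their way on the mean; in its class, 333 steps computed alike, the median is 58% and eight of ten lie between 56% and 60%: this step lies at the lower edge of that span, within a point of its end. Up to a reaction energy of +28.4 kcal/mol, their median, these steps make up the less uphill half, with saddle points at a median of 57%; the other half at 58%: within a point of each other: in this class the two halves do not part; this step is of the less uphill half. Its class beside two others computed alike, in the order of their median reaction energies; each gives that median and the median of how far the bonds have come at the saddle points: 274 steps of the kind a retro-Diels-Alder loss of dinitrogen from a 3,6-dihydropyridazine to a diene: -31.5 kcal/mol, 38%; 142 steps of the kind a loss of carbon dioxide from a beta-lactone ([2+2] cycloreversion to an alkene): -14.7 kcal/mol, 59%; this step's own class, 333 steps: +28.4 kcal/mol, 58%. In this step's class the bonds have come within 2 points of the class's median in eight of ten or more of the steps: so much to allow for on a next step of the class.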